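Which bonds change in the step `CC[CH2:5][N+:2]#[C-:7]>>CC[CH2:5][C:7]#[N:2]`, what sits at its reacting atoms, and how does this step stand among the steps of its class? The step drawn here, read from left to right, is a rearrangement of an isocyanide to a nitrile. On the left, the reactant `[C-:7]#[N+:2][CH2:5]CC` is propyl isocyanide: a methylene carbon, C5, carries an ethyl group and two hydrogens and is bonded to N2. N2 bears a formal positive charge and a triple bond to C7, the end atom of the molecule, which bears a formal negative charge. On the right, the product `CC[CH2:5][C:7]#[N:2]` is butanenitrile, an unbranched chain of four carbons that ends in the cyano group, with C7 as the cyano carbon and N2 as the terminal nitrogen, both free of formal charge. The new bond is C5-C7, which forms. C5-N2 breaks. C5 passes from N2 to C7. One set of geometries, optimised at B3LYP-D3(BJ)/def2-SVP, serves both levels; the comparison is of electronic energies in the gas phase; by reaction energy is meant the difference between the reactant and the product, each at its lowest located minimum. At B3LYP-D3(BJ)/def2-SVP this step's reaction energy is -20.0 kcal/mol; at B3LYP-D3(BJ)/def2-TZVP it is -21.3 kcal/mol; that is a shift of -1.3 kcal/mol. Among the 192 steps counted for this class, the median shift is -1.6 kcal/mol and eight of ten fall between -1.7 kcal/mol and -1.3 kcal/mol; among those counted, this step lies at the upper end of that span. For a further step of this class, the estimate of the reaction energy at B3LYP-D3(BJ)/def2-TZVP is the value at B3LYP-D3(BJ)/def2-SVP less 1.6 kcal/mol, allowing 0.3 kcal/mol (how far the span above reaches from its median); such a margin covers the move from one level to the other and says nothing of the error left at the second. Applied to this step, the rule turns -20.0 kcal/mol into -21.6 kcal/mol (less 1.6 kcal/mol); the value computed at B3LYP-D3(BJ)/def2-TZVP is -21.3 kcal/mol; 0.3 kcal/mol apart, inside the margin.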